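`C[S:8][O:5][C@@H:6](c1ccc(Br)cc1)[C:9]#[CH:1]`

C6 is the busy carbon: it carries a bromophenyl ring, one hydrogen, O5 and the alkyne carbon C9. C9 is triple-bonded to C1, the terminal alkyne carbon with its one hydrogen. O5 is joined to S8, and S8 carries a methyl group. So the sulfur end and the alkyne end hang off the same carbon, C6.

The reaction as drawn, labels on: `C[S:8][O:5][C@@H:6](c1ccc(Br)cc1)[C:9]#[CH:1]>>C[S@@:8]([CH:1]=[C:9]=[CH:6]c1ccc(Br)cc1)=[O:5]`. Reading across, C1-S8 forms and C6-O5 breaks. C1-C9 drops to a double bond, C9-C6 rises to a double bond, and O5-S8 rises to a double bond. On the right, S8 keeps its methyl group and now holds O5 and C1, and the bromophenyl ring stays on C6, at the end of the chain C1, C9, C6.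

The step drawn here, read from left to right, is a [2,3]-sigmatropic rearrangement of a propargylic sulfenate to an allenyl sulfoxide.

At the saddle point the reacting atoms form a ring of five atoms: C1, C9, C6, O5 and S8. The saddle point and the minima on both sides were optimised at B3LYP-D3(BJ)/def2-SVP, and every other level in these notes is a single point on those geometries.

Two things stay open. How high is the barrier, and on which side of zero does the reaction energy come out? And how far do both numbers differ from one level to the next?

The setting, unless another is named: electronic energy, B3LYP-D3(BJ)/def2-SVP, the gas phase, with a barrier measured from the reactant at its lowest located minimum.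

Start on the geometry's own level, where the calculation has a barrier that comes to 18.2 kcal/mol above the reactant at its lowest located minimum, in electronic energy at B3LYP-D3(BJ)/def2-SVP in the gas phase. The two ends of the step stand at a reaction energy of 0.9 kcal/mol between the reactant and the product, each at its lowest located minimum, in electronic energy at B3LYP-D3(BJ)/def2-SVP in the gas phase.

Now the single points. The first one returns a barrier that comes to 17.4 kcal/mol above the reactant at its lowest located minimum, in electronic energy at B3LYP/6-31G(d)//B3LYP-D3(BJ)/def2-SVP in the gas phase. For the two ends, the same single point has a reaction energy of -2.8 kcal/mol between the reactant and the product, each at its lowest located minimum, in electronic energy at B3LYP/6-31G(d)//B3LYP-D3(BJ)/def2-SVP in the gas phase. And against the geometry's own level? Set against B3LYP-D3(BJ)/def2-SVP, B3LYP/6-31G(d)//B3LYP-D3(BJ)/def2-SVP moves the barrier, counted from the reactant at its lowest located minimum, by 0.8 kcal/mol: the two values count as about the same; both barriers are in electronic energy in the gas phase.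

Three levels remain, all with one basis set; take them one functional after another.

What does PBE0-D3(BJ)/def2-TZVP make of the barrier? This single point returns a barrier that comes to 14.7 kcal/mol above the reactant at its lowest located minimum, in electronic energy at PBE0-D3(BJ)/def2-TZVP//B3LYP-D3(BJ)/def2-SVP in the gas phase. Its figure for the two ends is a reaction energy of -13.1 kcal/mol between the reactant and the product, each at its lowest located minimum, in electronic energy at PBE0-D3(BJ)/def2-TZVP//B3LYP-D3(BJ)/def2-SVP in the gas phase. Set against B3LYP-D3(BJ)/def2-SVP, PBE0-D3(BJ)/def2-TZVP//B3LYP-D3(BJ)/def2-SVP lowers the barrier, counted from the reactant at its lowest located minimum, by 3.5 kcal/mol; both barriers are in electronic energy in the gas phase.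

Same question for the next single point, where the calculation has a barrier that comes to 23.1 kcal/mol above the reactant at its lowest located minimum, in electronic energy at M06-2X/def2-TZVP//B3LYP-D3(BJ)/def2-SVP in the gas phase. The two ends stand at a reaction energy of -4.3 kcal/mol between the reactant and the product, each at its lowest located minimum, in electronic energy at M06-2X/def2-TZVP//B3LYP-D3(BJ)/def2-SVP in the gas phase. Set against B3LYP-D3(BJ)/def2-SVP, M06-2X/def2-TZVP//B3LYP-D3(BJ)/def2-SVP raises the barrier, counted from the reactant at its lowest located minimum, by 4.9 kcal/mol; both barriers are in electronic energy in the gas phase.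

The last single point on my list comes out with a barrier that comes to 22.0 kcal/mol above the reactant at its lowest located minimum, in electronic energy at ωB97M-V/def2-TZVP//B3LYP-D3(BJ)/def2-SVP in the gas phase. For the two ends there is a reaction energy of -6.2 kcal/mol between the reactant and the product, each at its lowest located minimum, in electronic energy at ωB97M-V/def2-TZVP//B3LYP-D3(BJ)/def2-SVP in the gas phase. Set against B3LYP-D3(BJ)/def2-SVP, ωB97M-V/def2-TZVP//B3LYP-D3(BJ)/def2-SVP raises the barrier, counted from the reactant at its lowest located minimum, by 3.8 kcal/mol; both barriers are in electronic energy in the gas phase.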